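The forecaster thought at once of a nitrogen shifting from one carbon to another across a double bond. That much anyone can read off `C/[C:8](O)=[C:2](\N)[C:5](=[O:1])[NH2:4]` and `C[C:8](O)([C:2](N)=[C:5]=[O:1])[NH2:4]`: the amino group N4 leaves the carbonyl carbon C5, so C5-N4 breaks, and it arrives at the enol carbon C8, where C8-N4 forms. The reacting atoms C5, C2, C8 and N4 close a ring of four atoms at the transition state.

What did the forecaster make of this ring? The forecaster reasoned that a migration through four centres would have poor overlap, so that the barrier should be high. It reasoned that giving up the conjugation of the amide at C5 would be costly. It also expected the hydroxyl and amino groups to stabilise positive character arising at C8, which should keep the barrier from being extreme. The forecaster assumed that the step would run up in energy, and it therefore expected a late transition state. From this it guessed that the bond to C5 would be considerably stretched, and that the bond to C8 would already be fairly short.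

What has to be known before any of this can be weighed? The geometry of the saddle point. The calculation finds C8-N4 at 2.05 Å and C5-N4 at 1.52 Å at the transition state. For scale, the calculation gives a C5-N4 distance of 1.41 Å at the reactant end of the path, and a C8-N4 distance of 1.47 Å at the product end of the path. Which bond moves in the reactive mode? The saddle point has a single imaginary frequency of 371i cm-1, and of the stretching of the two forming and breaking bonds in the imaginary mode, C8-N4 makes up 96%.

How far have the bonds changed? One convention is needed here: the charges are IAO charges and the bond orders are of Wiberg's kind, in the IAO basis, at B3LYP-D3(BJ)/def2-SVP. By that count C8-N4 has covered 40% of the way to its product bond order at the transition state, while C5-N4 has covered 23% of the way to its product bond order. On the two as a pair, the two forming and breaking bonds have made 31% of their change in bond order on average. Does positive character appear at C8? The calculation gives a charge of 0.22 e on C8 at the reactant end of the path and a charge of 0.38 e on C8 at the transition state.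

How high is the climb? A second convention: what follows is electronic energy at ωB97M-V/def2-TZVP on geometries from B3LYP-D3(BJ)/def2-SVP in the gas phase wherever nothing else is named, with each barrier counted from the minimum at the reactant end of the path. The calculation then gives a barrier of 52.2 kcal/mol in electronic energy above the minimum at the reactant end of the path at ωB97M-V/def2-TZVP//B3LYP-D3(BJ)/def2-SVP in the gas phase. The far end of the path lies at a reaction energy of 28.0 kcal/mol in electronic energy between the minima at the two ends of the path at ωB97M-V/def2-TZVP//B3LYP-D3(BJ)/def2-SVP in the gas phase.

Now the guesses, one at a time. On the height: the blind forecast of 47.0 kcal/mol for the barrier in electronic energy above the minimum at the reactant end of the path at ωB97M-V/def2-TZVP//B3LYP-D3(BJ)/def2-SVP in the gas phase came out 5.2 kcal/mol too low. On the bond being made: the blind forecast of 1.85 Å for C8-N4 at the transition state came out 0.20 Å too short. On the bond being given up: the forecast of 2.05 Å for C5-N4 came out 0.53 Å too long. On the place of the saddle point along the path: the blind forecast that the transition state would be late does not hold: this is an early transition state.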